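Faced with `C1CC(/[CH:3]=[CH:8]\[O:5][CH2:9][C:6]#[CH:4])C1>>C1CC([C@@H:3]([CH:4]=[C:6]=[CH2:9])[CH:8]=[O:5])C1`, the forecaster thought of a single cyclic transition state, with electrons moving around a loop of six atoms.

What does the drawing itself settle? C3 carries the cyclobutyl ring and is joined by a double bond to C8, and C8 holds O5. O5 is bonded to the methylene carbon C9, C9 to C6, and C6 by a triple bond to C4, which bears one hydrogen. C3-C4 forms and O5-C9 breaks, at opposite ends of the loop. Between them the drawn bonds are rewritten: C8-O5 rises to a double bond, C3-C8 drops to a single bond, C9-C6 rises to a double bond, and C6-C4 drops to a double bond. C3 becomes a stereocentre that holds the allene and the aldehyde.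

The step drawn here, read from left to right, is a propargyl Claisen-type [3,3]-sigmatropic rearrangement to an allene.

How high should the climb be? The forecaster reasoned that the cyclobutyl group on C3 is an alkyl group with no conjugative stabilization to offer. It reasoned that nothing here should strongly lower the barrier. The forecaster expected a value close to that of a plain aliphatic rearrangement of this type. It guessed a bit above an allyl version, since the linear alkyne would have to bend to reach C3 and the allene would be less stabilized than a simple alkene.

What should the two changing bonds measure at the top of that climb? The forecaster pictured the carbon-oxygen bond as already well stretched. It thought the new carbon-carbon bond would still be long.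

And the look of the transition state? The forecaster judged both bonds to sit midway between made and broken. It concluded that the geometry would lie between ether and aldehyde and that the transition state would be central.

Now the climb itself. Energies are given in electronic energy at ωB97M-V/def2-TZVP//B3LYP-D3(BJ)/def2-SVP in the gas phase, unless something else is named, and a barrier is counted from the minimum at the reactant end of the path. The calculation puts the step at a 30.7 kcal/mol barrier in electronic energy above the minimum at the reactant end of the path at ωB97M-V/def2-TZVP//B3LYP-D3(BJ)/def2-SVP in the gas phase. The blind forecast of 29.0 kcal/mol for the barrier in electronic energy above the minimum at the reactant end of the path at ωB97M-V/def2-TZVP//B3LYP-D3(BJ)/def2-SVP in the gas phase was 1.7 kcal/mol too low, which counts as a hit.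

Where does the path end? Its far end comes to a -23.1 kcal/mol reaction energy in electronic energy between the minima at the two ends of the path at ωB97M-V/def2-TZVP//B3LYP-D3(BJ)/def2-SVP in the gas phase.

Next, the new bond. It finishes as C3-C4 measuring 1.52 Å at the product end of the path. The saddle point shows C3-C4 measuring 2.23 Å at the transition state. The forecast of 2.25 Å for C3-C4 was 0.02 Å too long, which counts as a hit.

Then the bond that breaks. The path starts from O5-C9 measuring 1.41 Å at the reactant end of the path. The optimised saddle point has O5-C9 measuring 1.80 Å at the transition state. The forecast of 1.95 Å for O5-C9 was 0.15 Å too long, which counts as a hit.

Do the charges shift on the way up? By bond order is meant the Wiberg bond order in the IAO basis, by charge the IAO charge, at B3LYP-D3(BJ)/def2-SVP. For the oxygen, the calculation sets -0.33 e on O5 at the reactant end of the path beside -0.40 e on O5 at the transition state. The methylene carbon has -0.05 e on C9 at the reactant end of the path beside -0.12 e on C9 at the transition state. At the vinyl end of the loop stands -0.19 e on C3 at the reactant end of the path beside -0.15 e on C3 at the transition state. The alkyne end has -0.21 e on C4 at the reactant end of the path beside -0.17 e on C4 at the transition state.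

What of the bonds between the two reacting ends? On the oxygen side the saddle point has C8-O5 with a bond order of 1.34, and beside it stands C3-C8 with a bond order of 1.48. The alkyne side shows C9-C6 with a bond order of 1.35 and C6-C4 with a bond order of 2.45.

The last question is how far the two reacting bonds have come. The computed saddle point carries C3-C4 with a bond order of 0.31 and O5-C9 with a bond order of 0.53. C3-C4 has covered 32% of the way to its product bond order. O5-C9 has covered 45% of the way to its product bond order. The two forming and breaking bonds have made 38% of their change in bond order on average. The pair shows a synchronicity of 0.83 at the transition state. The blind forecast that the transition state would be central does not hold: the transition state is early.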